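Let us look at what we have on the board: `COC(=O)C[N+:6](=[CH2:1])[O-:3].Brc1ccc([C:4]#[CH:8])cc1>>COC(=O)C[N:6]1[CH2:1][C:4](c2ccc(Br)cc2)=[CH:8][O:3]1`. On the left, C1 is a bare methylene end, double-bonded to N6. N6 carries a formal positive charge and O3 a formal negative one. N6 also bears a methylene group capped by the methyl ester. On the alkyne, C4 carries the ring with the bromine, and C8 carries only its hydrogen.

The step drawn here, read from left to right, is a 1,3-dipolar cycloaddition of a nitrone to an alkyne.

Two new bonds must appear, C1-C4 and O3-C8. C1-N6 drops to a single bond and C4-C8 drops to a double bond. The product on the right is a five-membered ring.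

What height should we look for? One would expect the open methylene end to keep the barrier down. The ester should act only weakly on the dipole from one carbon away. The forecaster judged the alkyne to be neither strongly activated nor deactivated. The forecaster expected the double bond kept inside the ring to temper the energy released. It reasoned that the two new sigma bonds and the lost charge separation should still make the step clearly downhill.

Before we write any energy, we fix the convention: unless something else is named, an energy here is an electronic energy at ωB97M-V/def2-TZVP on geometries from B3LYP-D3(BJ)/def2-SVP in the gas phase and a barrier is counted from the separated molecules. The calculation gives a 10.8 kcal/mol barrier above the separated molecules, in electronic energy at ωB97M-V/def2-TZVP//B3LYP-D3(BJ)/def2-SVP in the gas phase. The blind forecast of 15.5 kcal/mol for the barrier in electronic energy above the separated molecules at ωB97M-V/def2-TZVP//B3LYP-D3(BJ)/def2-SVP in the gas phase lies 4.7 kcal/mol over the calculated value.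

Now we walk along the kinds of energy. The next rung is a 12.1 kcal/mol barrier above the separated molecules, in electronic energy with zero-point energy at ωB97M-V/def2-TZVP//B3LYP-D3(BJ)/def2-SVP in the gas phase. Above it on our list we write an 11.6 kcal/mol barrier above the separated molecules, in enthalpy at ωB97M-V/def2-TZVP//B3LYP-D3(BJ)/def2-SVP in the gas phase.

The quantity that enters a rate constant comes next, the climb to the saddle point at a given temperature with all thermal motion counted in.

The harmonic treatment offers a 24.9 kcal/mol barrier above the separated molecules, in free energy (harmonic, 1 atm) at ωB97M-V/def2-TZVP//B3LYP-D3(BJ)/def2-SVP in the gas phase. Treating the low modes differently, we arrive at a 26.0 kcal/mol barrier above the separated molecules, in free energy (low modes after Grimme, 1 atm) at ωB97M-V/def2-TZVP//B3LYP-D3(BJ)/def2-SVP in the gas phase. The change of standard state brings us, for the harmonic case, to a 23.0 kcal/mol barrier above the separated molecules, in free energy (harmonic, 1 M) at ωB97M-V/def2-TZVP//B3LYP-D3(BJ)/def2-SVP in the gas phase. For the low-mode case, the same change brings us to a 24.1 kcal/mol barrier above the separated molecules, in free energy (low modes after Grimme, 1 M) at ωB97M-V/def2-TZVP//B3LYP-D3(BJ)/def2-SVP in the gas phase.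

Now the level of theory. Keeping the structures of the saddle point and of the minima on both sides as B3LYP-D3(BJ)/def2-SVP gave them, the barrier in electronic energy above the separated molecules in the gas phase is 4.9 kcal/mol at B3LYP-D3(BJ)/def2-SVP, 3.8 kcal/mol at B3LYP-D3(BJ)/6-31G(d), 6.7 kcal/mol at M06-2X/6-31G(d), 11.9 kcal/mol at M06-2X/def2-TZVP and 10.8 kcal/mol at ωB97M-V/def2-TZVP. Two of these we can also set against the level that made the geometries. With B3LYP-D3(BJ)/def2-SVP as the reference, M06-2X/6-31G(d)//B3LYP-D3(BJ)/def2-SVP gives a barrier, counted from the separated molecules, that is 1.8 kcal/mol higher, in electronic energy in the gas phase. With B3LYP-D3(BJ)/def2-SVP as the reference, M06-2X/def2-TZVP//B3LYP-D3(BJ)/def2-SVP gives a barrier, counted from the separated molecules, that is 7.0 kcal/mol higher, in electronic energy in the gas phase.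

Last on the board come the continuum models. We begin with going from the gas phase to a conductor-like polarizable continuum model of toluene at B3LYP-D3(BJ)/def2-SVP, in electronic energy, raises the barrier, counted from the separated molecules, by 2.5 kcal/mol. Beside it we note that going from the gas phase to the SMD (solvation model based on density) continuum model of toluene at B3LYP-D3(BJ)/def2-SVP, in electronic energy, raises the barrier, counted from the separated molecules, by 2.5 kcal/mol. For the second solvent, going from the gas phase to a conductor-like polarizable continuum model of acetonitrile at B3LYP-D3(BJ)/def2-SVP, in electronic energy, raises the barrier, counted from the separated molecules, by 4.8 kcal/mol. With its other model, going from the gas phase to the SMD (solvation model based on density) continuum model of acetonitrile at B3LYP-D3(BJ)/def2-SVP, in electronic energy, raises the barrier, counted from the separated molecules, by 4.2 kcal/mol.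

Where does the step lead? The path ends at a reaction energy that comes to -46.1 kcal/mol between the minima at the two ends of the path, in electronic energy at ωB97M-V/def2-TZVP//B3LYP-D3(BJ)/def2-SVP in the gas phase. We also note a reaction energy that comes to -43.7 kcal/mol between the minima at the two ends of the path, in electronic energy at B3LYP-D3(BJ)/def2-SVP in the gas phase. We then write a reaction energy that comes to -53.2 kcal/mol between the separate, relaxed molecules of the two sides, in electronic energy at ωB97M-V/def2-TZVP//B3LYP-D3(BJ)/def2-SVP in the gas phase. The blind forecast of -31.0 kcal/mol for the reaction energy in electronic energy between the separate, relaxed molecules of the two sides at ωB97M-V/def2-TZVP//B3LYP-D3(BJ)/def2-SVP in the gas phase lies 22.2 kcal/mol over the calculated value.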